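How far along its path does the saddle point of this step lie, and where does that stand among the steps of its class?

Let us begin at the reactant end of the path, before any bond has started to change. The step as drawn is `COC(=O)O[C:4]1=[CH:6][C@H:5](c2ccccc2)[N:8]=[N:9][CH2:3]1>>COC(=O)O[C:4](/[CH:6]=[CH:5]/c1ccccc1)=[CH2:3].[N:8]#[N:9]`. The step drawn here, read from left to right, is a retro-Diels-Alder loss of dinitrogen from a 3,6-dihydropyridazine to a diene.

Take the reactant atom by atom. It holds one six-membered ring of four carbons and two nitrogens. Walking round the ring from the methylene carbon C3, we meet N9, N8, C5, C6 and C4, and then C3 again. N9 and N8 are joined by a double bond, and C4 and C6 by another; the remaining ring bonds are drawn single.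

Now the groups. The two nitrogens carry no substituents. C3 carries two hydrogens. C5 carries one hydrogen and a phenyl group, and it is the one stereocentre of the reactant. C6 carries one hydrogen. C4 carries no hydrogen; it bears the oxygen of a methyl carbonate group. That places the carbonate oxygen on C4, next to both C3 and C6, and the phenyl group on C5, next to both C6 and N8.

Now the changes. Two bonds break in this step, and none forms. C5-N8 breaks. C3-N9 breaks. These are the two ring bonds that tie the nitrogen pair to the carbon chain. Four further bonds change their order. N9-N8 rises to a triple bond, and that pair of atoms leaves as dinitrogen. C5-C6 rises to a double bond. C4-C3 rises to a double bond. C6-C4 drops to a single bond.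

The step thus ends with two molecules. One is dinitrogen. The other is the open-chain diene, whose four-carbon backbone runs C3, C4, C6, C5. Its C3 end is a methylene end, and the carbonate oxygen stays on C4. C6 keeps its one hydrogen, and C5 keeps its hydrogen and its phenyl group, with the phenyl group drawn trans to C4. The stereocentre at C5 is gone, and the methyl carbonate group and the phenyl group come through with their own bonds unchanged.

Energies are electronic, at B3LYP-D3(BJ)/def2-SVP in the gas phase, counted from the minimum at the reactant end of the path; how far a bond has come means the share made of its change in Wiberg bond order between the path's two ends. 6.7 kcal/mol up to the saddle point, -38.3 kcal/mol from end to end of the path. At the saddle point C5-N8 measures 1.89 Å (bond order 0.55) and C3-N9 measures 1.71 Å (bond order 0.69). On the mean the two breaking bonds have come 34% of their way at the saddle point; the 274 steps of its class computed alike show a median of 38%, eight of ten between 35% and 41%: this step lies at the lower edge of that span. Cut in two at their median reaction energy, -31.5 kcal/mol, these steps part so: the more downhill half has its saddle points at a median of 38%, the other half at 39%: in this class the two halves do not part clearly; this step is of the more downhill half. Its class beside two others computed alike, in the order of their median reaction energies; each gives that median and the median of how far the bonds have come at the saddle points: this step's own class, 274 steps: -31.5 kcal/mol, 38%; 195 steps of the kind a rearrangement of an isocyanide to a nitrile: -19.3 kcal/mol, 61%; 128 steps of the kind a loss of dihydrogen from a five-membered ring (a 1,4-elimination across the ring): +10.1 kcal/mol, 47%.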